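`NC(=O)[C@@H:9]([C:1]#[CH:4])[O:7][CH:5]=[CH2:8]`

Start with the ring of six atoms that the reacting atoms form at the transition state, C4, C1, C9, O7, C5 and C8 in that order around it, and keep it in view as you read the reaction as drawn: `NC(=O)[C@@H:9]([C:1]#[CH:4])[O:7][CH:5]=[CH2:8]>>NC(=O)[CH:9]=[C:1]=[CH:4][CH2:8][CH:5]=[O:7]`.

As drawn, from left to right, this step is a propargyl Claisen-type [3,3]-sigmatropic rearrangement to an allene.

What do you have on the left? A vinyl ether. O7 carries the vinyl group, in which C5 bears one hydrogen and C8 is the methylene end, the two joined by a double bond. On its other side O7 is bound to C9, the propargylic carbon. C9 holds one hydrogen, a primary amide group and the ethynyl group made of C1 and C4.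

And on the right? An open chain with an allene in it: C9, C1 and C4 stand in a row, joined by two double bonds. The amide group sits on C9 at one end of the allene. At the other end C4 carries the methylene carbon C8, and C8 is bound to C5, now an aldehyde carbon with O7 as its carbonyl oxygen. The product is an isomer of the reactant.

Which bonds change? One bond forms: C8-C4, the new bond between the methylene end of the vinyl group and the alkyne terminus. One bond breaks: O7-C9, which linked the two parts of the reactant. The other four bonds among these atoms stay in place and change their order. C5-O7 rises to a double bond, and C8-C5 drops to a single bond. C9-C1 rises to a double bond, and C1-C4 drops from a triple to a double bond.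

What does the step bear at its reacting atoms, beyond those bonds? Look at each carbon in turn. C9 is the one reacting atom with a group other than hydrogen: the amide group, whose carbonyl carbon stands right next to C9. C4 bears one hydrogen, C5 one, C8 two and C1 none. Each of these hydrogens stays on its carbon from left to right. C9 is drawn with a defined configuration, and the allene of the product is drawn with none.

Energies are electronic, at B3LYP-D3(BJ)/def2-SVP in the gas phase, counted from the minimum at the reactant end of the path; how far a bond has come means the share made of its change in Wiberg bond order between the path's two ends. The step has a barrier of 25.3 kcal/mol and a reaction energy of -32.3 kcal/mol. At the saddle point C8-C4 measures 2.34 Å (bond order 0.26) and O7-C9 measures 1.88 Å (bond order 0.46). On the mean the two forming and breaking bonds have come 38% of their way at the saddle point; the 120 steps of its class computed alike show a median of 38%, eight of ten between 32% and 41%: this step lies inside that span. Of these steps the half with a reaction energy of -24.9 kcal/mol or under has its saddle points at a median of 37%, the other half at 40%: in this class the bonds have come less far at the saddle points of the more downhill steps; this step is of the more downhill half. Three classes computed alike, in the order of their median reaction energies, each with that median and with the median of how far the bonds have come at its saddle points: 158 steps of the kind a 1,3-dipolar cycloaddition of an azimine to an alkyne: -51.5 kcal/mol, 30%; this step's own class, 120 steps: -24.9 kcal/mol, 38%; 284 steps of the kind a four-electron ring opening of a 1-azetine: -6.2 kcal/mol, 46%.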